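On first sight of the structures, the forecaster thought of a very reactive three-atom unit with two equivalent carbon ends. The reaction as drawn is `[CH2:3]=[NH+:1][CH2-:6].C[C:7]#[C:5]CC#N>>C[C:7]1=[C:5](CC#N)[CH2:6][NH:1][CH2:3]1`. As drawn, from left to right, this step is a 1,3-dipolar cycloaddition of an azomethine ylide to an alkyne. Partner A is `[CH2:3]=[NH+:1][CH2-:6]`, which bears N1, C3 and C6, and partner B is `C[C:7]#[C:5]CC#N`, which bears C5 and C7.

Partner A has N1 between its two carbon ends, C3 and C6, with a formal positive charge on N1 and a formal negative charge on C6. In partner B, C7 carries the methyl group and C5 carries the cyanomethyl group, whose cyano group stands one saturated carbon away from C5. C3-C7 and C6-C5 are the two new bonds, and they close a five-membered ring. The triple bond between C7 and C5 is a double bond in the product, the double bond between C3 and N1 becomes a single bond, and N1 is the ring nitrogen between C3 and C6.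

The forecaster reasoned that any difference between the forming bonds would have to come from partner B. It argued that the cyano group would exert a mild pull on C5 through the saturated carbon. Partner A should therefore reach C5 a little ahead of C7. The forecaster reasoned that a very reactive partner A and a triple bond bending only slightly should ease the climb from the complex. A strongly exothermic step should have a transition state resembling the reactants. The forecaster concluded that this transition state would be early, with both forming bonds long and C6-C5 slightly the shorter of the two.

How high is the climb? What follows is electronic energy at ωB97M-V/def2-TZVP on geometries from B3LYP-D3(BJ)/def2-SVP in the gas phase, with each barrier counted from the complex of the two partners, wherever nothing else is named. Level after level on the same structures (the saddle point and the minima on both sides, from B3LYP-D3(BJ)/def2-SVP), the barrier in electronic energy above the complex of the two partners in the gas phase reads 7.2 kcal/mol at B3LYP-D3(BJ)/def2-SVP, 7.9 kcal/mol at B3LYP/6-31G(d), 7.3 kcal/mol at M06-2X/6-311+G(d,p), 8.0 kcal/mol at M06-2X/def2-TZVP and 7.6 kcal/mol at ωB97M-V/def2-TZVP. The blind forecast of 12.0 kcal/mol for the barrier in electronic energy above the complex of the two partners at ωB97M-V/def2-TZVP//B3LYP-D3(BJ)/def2-SVP in the gas phase lies 4.4 kcal/mol over the calculated value. Over the whole step the calculation arrives at a reaction energy that comes to -81.7 kcal/mol in electronic energy between the minima at the two ends of the path at ωB97M-V/def2-TZVP//B3LYP-D3(BJ)/def2-SVP in the gas phase.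

Reshaping the two partners for the saddle point has its price: the electronic distortion energy of partner A at B3LYP-D3(BJ)/def2-SVP in the gas phase, 4.5 kcal/mol, is smaller than that of partner B, 8.1 kcal/mol. Against that cost stands an electronic interaction energy of -13.9 kcal/mol between the two distorted partners at the transition state at B3LYP-D3(BJ)/def2-SVP in the gas phase. Of the two frontier pairings, the gap from the HOMO of partner A to the LUMO of partner B at B3LYP-D3(BJ)/def2-SVP, 4.7 eV, is smaller than the gap from the HOMO of partner B to the LUMO of partner A at B3LYP-D3(BJ)/def2-SVP, 7.6 eV.

Geometry comes next. One forming bond shows C3-C7 measuring 2.52 Å at the transition state. The forecast of 2.30 Å for C3-C7 is 0.22 Å shorter than the calculated value. The other forming bond shows C6-C5 measuring 2.50 Å. The forecast of 2.25 Å for C6-C5 is 0.25 Å shorter than the calculated value. The finished ring has C3-C7 measuring 1.52 Å at the product end of the path and C6-C5 measuring 1.52 Å.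

How far have the bonds come at the saddle point? By bond order is meant the Wiberg bond order in the IAO basis, by charge the IAO charge, at B3LYP-D3(BJ)/def2-SVP. The two new bonds appear as C3-C7 with a bond order of 0.20 at the transition state and C6-C5 with a bond order of 0.20. The bonds already present in the partners appear as C7-C5 with a bond order of 2.58, C3-N1 with a bond order of 1.37 and N1-C6 with a bond order of 1.36. Charge moves between the partners as well: partner A has given up 0.14 e of charge at the transition state, and partner B has taken up 0.14 e of charge at the transition state. Along the path the bonds change in one stage, and along the path C6-C5 and C3-C7 change together. The optimised structure has a synchronicity of 1.00 at the transition state. On average the two forming bonds stand at 19% of their change in bond order at the transition state. The blind forecast that the transition state would be early holds: this is an early transition state.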